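In `O=[S:5]1(=O)[CH2:8][CH:9]=[CH:1][C@@H:6]1c1cccc(F)c1>>O=[S:5]=O.Fc1cccc(/[CH:6]=[CH:1]/[CH:9]=[CH2:8])c1`, do C8-S5 and C6-S5 both have to break, and which bonds are made in their place?

The step drawn here, read from left to right, is a cheletropic loss of sulfur dioxide from a 3-sulfolene to a diene.

Yes, both break, and each of them joins S5 to a carbon of the ring. Start on the left: `O=[S:5]1(=O)[CH2:8][CH:9]=[CH:1][C@@H:6]1c1cccc(F)c1` is a five-membered ring of S5, C8, C9, C1 and C6, with a double bond between C9 and C1. S5 carries two oxygens by double bonds and has C8 and C6 as its two carbon neighbours. C8 is a methylene carbon with two hydrogens, and C9 and C1 bear one hydrogen each. C6 bears one hydrogen and a phenyl ring with fluorine in the meta position; it is a stereocentre, with its configuration drawn.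

On the right stand two separate molecules. One is sulfur dioxide, `O=[S:5]=O`: S5 with its two oxygens, bonded to no carbon. The other is the diene `[CH2:8]=[CH:9]/[CH:1]=[CH:6]/c1cccc(F)c1`, an open chain of C8, C9, C1 and C6 with a methylene end at C8. No bond joins two atoms that were apart on the left. C8-C9 rises to a double bond, C1-C6 rises to a double bond, and C9-C1 drops to a single bond. The C1-C6 double bond is drawn trans, with the fluorophenyl ring on C6 across from C9.

The energies are electronic, in the gas phase; both levels are run on one set of geometries, from B3LYP-D3(BJ)/def2-SVP; a reaction energy is the difference between the separate, relaxed molecules of the two sides. From M06-2X/def2-TZVP to ωB97M-V/def2-TZVP this step's reaction energy goes from 11.9 kcal/mol to 13.4 kcal/mol; that is a shift of +1.5 kcal/mol. Over 493 counted steps of this class, the shift has its median at +0.8 kcal/mol; +0.4 kcal/mol to +1.5 kcal/mol holds eight of ten; among those counted, this step lies at the upper end of that span. Given a further step of the class, the estimate of the reaction energy at ωB97M-V/def2-TZVP is the value at M06-2X/def2-TZVP plus 0.8 kcal/mol, with a margin of 0.7 kcal/mol, as far as that span reaches from the median; the margin is on the shift between the two levels alone, not on how accurate either level is. For this step the rule yields 11.9 kcal/mol plus 0.8 kcal/mol, that is 12.7 kcal/mol; the calculation at ωB97M-V/def2-TZVP has 13.4 kcal/mol; the difference, 0.7 kcal/mol, is inside the margin.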